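Student: How high is the barrier of this step, and which number should I quote?

Tutor: Start with the drawing: `CO[C:1]([CH:5]=[CH2:7])=[CH2:9].C[C:3](C=O)=[CH2:8]>>CO[C:1]1=[CH:5][CH2:7][CH2:8][C@@:3](C)(C=O)[CH2:9]1`. On the left, C1 carries the methoxy group and is bonded to C5 and C9, and C5 is bonded to C7. In the other molecule, C3 carries a methyl group and the formyl group, and it is doubly bonded to the methylene end C8. The new bonds C7-C8 and C9-C3 form, and a six-membered ring closes. C5-C1 rises to a double bond in that ring, while C7-C5, C1-C9 and C8-C3 each drop to a single bond.

The step drawn here, read from left to right, is a Diels-Alder reaction.

From the structures alone, the forecaster reasoned that the methoxy group on C1 raises the diene's occupied frontier orbital. The aldehyde on C3 should make C8 the more electrophilic end, and that pairing should activate the step. The forecaster expected the quaternary centre forming at C3 to take back some of that activation. The forecaster reasoned that two pi bonds become two sigma bonds, so the step should be exothermic.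

Now the numbers. For the energies that follow, unless something else is named, an energy here is an electronic energy at ωB97M-V/def2-TZVP on geometries from B3LYP-D3(BJ)/def2-SVP in the gas phase and a barrier is counted from the separated molecules. On that count the calculation finds a 21.2 kcal/mol barrier in electronic energy above the separated molecules at ωB97M-V/def2-TZVP//B3LYP-D3(BJ)/def2-SVP in the gas phase. As for the height of this climb, the blind forecast of 22.0 kcal/mol for the barrier in electronic energy above the separated molecules at ωB97M-V/def2-TZVP//B3LYP-D3(BJ)/def2-SVP in the gas phase turned out 0.8 kcal/mol too high, which counts as a hit.

Now walk through the kinds of energy. The first stop is a 22.7 kcal/mol barrier in electronic energy with zero-point energy above the separated molecules at ωB97M-V/def2-TZVP//B3LYP-D3(BJ)/def2-SVP in the gas phase. The next stop is a 21.9 kcal/mol barrier in enthalpy above the separated molecules at ωB97M-V/def2-TZVP//B3LYP-D3(BJ)/def2-SVP in the gas phase.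

The free energy of activation is the difference in Gibbs free energy between the transition state and the starting point of the count.

For this step the calculation has a 35.9 kcal/mol barrier in free energy (harmonic, 1 atm) above the separated molecules at ωB97M-V/def2-TZVP//B3LYP-D3(BJ)/def2-SVP in the gas phase. The treatment of the low modes comes next, with a 36.4 kcal/mol barrier in free energy (low modes after Grimme, 1 atm) above the separated molecules at ωB97M-V/def2-TZVP//B3LYP-D3(BJ)/def2-SVP in the gas phase. A change of standard state brings a 34.0 kcal/mol barrier in free energy (harmonic, 1 M) above the separated molecules at ωB97M-V/def2-TZVP//B3LYP-D3(BJ)/def2-SVP in the gas phase. With both changes the step has a 34.5 kcal/mol barrier in free energy (low modes after Grimme, 1 M) above the separated molecules at ωB97M-V/def2-TZVP//B3LYP-D3(BJ)/def2-SVP in the gas phase.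

Then ask where the count starts. The other zero is the complex that the two partners form, and there the calculation finds a 21.6 kcal/mol barrier in electronic energy above the complex of the two partners at ωB97M-V/def2-TZVP//B3LYP-D3(BJ)/def2-SVP in the gas phase. The same saddle point also has a 25.6 kcal/mol barrier in free energy (harmonic, 1 atm) above the complex of the two partners at ωB97M-V/def2-TZVP//B3LYP-D3(BJ)/def2-SVP in the gas phase. With the low modes treated as before, it has a 24.5 kcal/mol barrier in free energy (low modes after Grimme, 1 atm) above the complex of the two partners at ωB97M-V/def2-TZVP//B3LYP-D3(BJ)/def2-SVP in the gas phase. Counted from the complex of the two partners the barrier in electronic energy at B3LYP-D3(BJ)/def2-SVP in the gas phase is 2.1 kcal/mol higher than counted from the separated molecules. Keep basis-set superposition in mind: with a double-zeta basis, partners that sit close use each other's basis functions, so the complex and the saddle point both come out a few kcal/mol too low relative to the separated molecules.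

Last, look at where the step leads. The path has a reaction energy that comes to -33.2 kcal/mol in electronic energy between the minima at the two ends of the path at ωB97M-V/def2-TZVP//B3LYP-D3(BJ)/def2-SVP in the gas phase. The same path also has a reaction energy that comes to -30.1 kcal/mol in electronic energy between the minima at the two ends of the path at B3LYP-D3(BJ)/def2-SVP in the gas phase. The step has a reaction energy that comes to -43.4 kcal/mol in electronic energy between the separate, relaxed molecules of the two sides at ωB97M-V/def2-TZVP//B3LYP-D3(BJ)/def2-SVP in the gas phase. The blind forecast of -38.0 kcal/mol for the reaction energy in electronic energy between the separate, relaxed molecules of the two sides at ωB97M-V/def2-TZVP//B3LYP-D3(BJ)/def2-SVP in the gas phase turned out 5.4 kcal/mol too high.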